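Before any number, what can be trusted from the drawing alone? The reactant `CO[C:8](=O)[C@@:9]1(C)[CH:7]=[CH:4][C:3](COC(C)=O)=[CH:2]1` is a five-membered ring of carbon atoms. C9 is its one quaternary carbon, and it bears a methyl group and the ester group, whose carbonyl carbon is C8. C9 has two ring neighbours, C7 and C2, and each of these carries one hydrogen. C7 is doubly bonded to C4, which also carries one hydrogen. C2 is doubly bonded to C3, which bears the acetoxymethyl group.

Where can the ester group go? On both rival paths C8-C9 breaks, and the fork lies in the atom that receives C8. The shift to the remote carbon is drawn as `CO[C:8](=O)[C@@:9]1(C)[CH:7]=[CH:4][C:3](COC(C)=O)=[CH:2]1>>CO[C:8](=O)[C@@H:7]1[C:9](C)=[CH:2][C:3](COC(C)=O)=[CH:4]1`, and there C8-C7 forms. In its ring, C9-C2 rises to a double bond, C4-C3 rises to a double bond, C7-C4 drops to a single bond, and C3-C2 drops to a single bond. The shift towards the group is drawn as `CO[C:8](=O)[C@:9]1(C)[CH:7]=[CH:4][C:3](COC(C)=O)=[CH:2]1>>CO[C:8](=O)[C@@H:2]1[C:9](C)=[CH:7][CH:4]=[C:3]1COC(C)=O`, and there C8-C2 forms. In this ring, C9-C7 rises to a double bond, C3-C4 rises to a double bond, C2-C3 drops to a single bond, and C4-C7 drops to a single bond. The reactants drawn for the two paths are mirror images, but either enantiomer can take either path.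

What would one guess from these structures alone? One would expect both paths to be the same elementary step, with the same ester carbon moving across the ring. The forecaster reasoned that the electronic parts of the two barriers should be nearly identical. It thought that the acetoxymethyl group on C3 would hardly change the character of C2 compared with C7. The forecaster argued that geometry would decide what remained. In the forecaster's view the arms of the ester group would press towards the acetoxymethyl group on the way to C2, and they would sit over an unsubstituted C4 on the way to C7. The forecaster expected that the shift to the remote carbon would have the lower barrier. The forecaster guessed a size for that gap as well.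

Now the two barriers. Barriers are counted from the reactant at its lowest located minimum; unless something else is named they are given in electronic energy, in the gas phase, at ωB97M-V/def2-TZVP//B3LYP-D3(BJ)/def2-SVP. The blind forecast that the shift to the remote carbon path would have the lower barrier does not hold: the barrier in electronic energy above the reactant at its lowest located minimum at ωB97M-V/def2-TZVP//B3LYP-D3(BJ)/def2-SVP in the gas phase on the shift to the remote carbon path, 29.8 kcal/mol, is higher than that on the shift towards the group path, 26.8 kcal/mol. Next, the size of the gap: the blind forecast of 1.5 kcal/mol for the gap by which the shift to the remote carbon path would lie below the other, both barriers taken in electronic energy above the reactant at its lowest located minimum at ωB97M-V/def2-TZVP//B3LYP-D3(BJ)/def2-SVP in the gas phase, came out 4.5 kcal/mol too large.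

A sceptic wants to see the saddle points next. How does the migrating carbon stand between its two ring carbons on the way to C7? C8-C7 at the transition state of the shift to the remote carbon path, 1.88 Å, and C8-C9, 1.89 Å, are about the same. And on the way to C2? C8-C2 at the transition state of the shift towards the group path, 1.88 Å, and C8-C9, 1.90 Å, are about the same. Where along its path does each saddle point lie? The transition state is central in both paths. For the comparison of the two structures, bond orders are Wiberg bond orders in the IAO basis, at B3LYP-D3(BJ)/def2-SVP. The two paths are about the same in the C8-C9 distance, the mean share of their change in bond order that the two forming and breaking bonds have made and the synchronicity, all at the transition state.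

What separates the two saddle points in energy? The barrier in electronic energy above the reactant at its lowest located minimum at ωB97M-V/def2-TZVP//B3LYP-D3(BJ)/def2-SVP in the gas phase of the shift to the remote carbon path lies 3.0 kcal/mol above that of the shift towards the group path. On that margin, the shift towards the group path is favoured over the shift to the remote carbon path, of the paths computed.

And what of the two products, each measured against its reactant? The reaction energy in electronic energy between the separate, relaxed molecules of the two sides at ωB97M-V/def2-TZVP//B3LYP-D3(BJ)/def2-SVP in the gas phase on the shift towards the group path, -5.4 kcal/mol, is lower than that on the shift to the remote carbon path, -3.2 kcal/mol.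

One check remains, on whether the ordering of the barriers depends on the method used: the barrier in electronic energy above the reactant at its lowest located minimum at B3LYP-D3(BJ)/def2-SVP in the gas phase on the shift to the remote carbon path, 26.6 kcal/mol, is higher than that on the shift towards the group path, 23.1 kcal/mol.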